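Take the drawing as it stands: `COC(=O)[C@:1]12C[C@H](c3ccoc3)[C@H:2]([CH:8]=[CH:4]1)[O:6][C:5]2=O>>COC(=O)[C:1]1=[CH:4][CH:8]=[CH:2][C@@H](c2ccoc2)C1.O=[C:5]=[O:6]`. C1 carries the methyl ester group and is bonded to the lactone carbonyl carbon C5. C2 carries the lactone oxygen O6, and the ring carbon next to C2 bears the furan ring. C4 and C8 share the double bond of the bicycle, and O6 and C5 form the bridge between C1 and C2.

What must change? C1-C5 breaks and C2-O6 breaks, and the bridge leaves as carbon dioxide. C1-C4 rises to a double bond, C8-C2 rises to a double bond, and C4-C8 drops to a single bond. O6-C5 rises to a double bond in the leaving molecule.

As drawn, from left to right, this step is a retro-Diels-Alder loss of carbon dioxide from the bicyclic adduct of a 2-pyrone and an alkene.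

What did a blind forecast make of this? The forecaster reasoned that a bridged lactone of this type should need heating to lose carbon dioxide. It expected the ester group on C1 to trim the barrier by conjugating with the developing double bond. The forecaster reasoned that the step should run downhill since a very stable small molecule leaves. It expected the trade of two strong single bonds for pi bonds to limit the gain.

Now fix the convention: barriers are counted from the reactant at its lowest located minimum; unless something else is named they are given in electronic energy, in the gas phase, at ωB97M-V/def2-TZVP//B3LYP-D3(BJ)/def2-SVP. How high is the climb? The calculation gives a barrier of 36.2 kcal/mol in electronic energy above the reactant at its lowest located minimum at ωB97M-V/def2-TZVP//B3LYP-D3(BJ)/def2-SVP in the gas phase. The blind forecast of 33.0 kcal/mol for the barrier in electronic energy above the reactant at its lowest located minimum at ωB97M-V/def2-TZVP//B3LYP-D3(BJ)/def2-SVP in the gas phase lies 3.2 kcal/mol under the calculated value.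

Now go through the kinds of energy. The first stop is a barrier of 33.7 kcal/mol in electronic energy with zero-point energy above the reactant at its lowest located minimum at ωB97M-V/def2-TZVP//B3LYP-D3(BJ)/def2-SVP in the gas phase. Next comes a barrier of 34.1 kcal/mol in enthalpy above the reactant at its lowest located minimum at ωB97M-V/def2-TZVP//B3LYP-D3(BJ)/def2-SVP in the gas phase. The following stop is a barrier of 33.1 kcal/mol in free energy (harmonic, 1 atm) above the reactant at its lowest located minimum at ωB97M-V/def2-TZVP//B3LYP-D3(BJ)/def2-SVP in the gas phase. Seen as a shift, going from electronic energy to free energy (harmonic, 1 atm) at B3LYP-D3(BJ)/def2-SVP in the gas phase lowers the barrier, counted from the reactant at its lowest located minimum, by 3.1 kcal/mol.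

The treatment of low modes after Grimme places each vibration's entropy between that of a harmonic oscillator and that of a free rotor, the softer the vibration the closer to the rotor, while zero-point energy and enthalpy stay harmonic. That treatment brings a barrier of 33.2 kcal/mol in free energy (low modes after Grimme, 1 atm) above the reactant at its lowest located minimum at ωB97M-V/def2-TZVP//B3LYP-D3(BJ)/def2-SVP in the gas phase. Change the standard state and you read a barrier of 33.1 kcal/mol in free energy (harmonic, 1 M) above the reactant at its lowest located minimum at ωB97M-V/def2-TZVP//B3LYP-D3(BJ)/def2-SVP in the gas phase. The Grimme treatment then has a barrier of 33.2 kcal/mol in free energy (low modes after Grimme, 1 M) above the reactant at its lowest located minimum at ωB97M-V/def2-TZVP//B3LYP-D3(BJ)/def2-SVP in the gas phase.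

From where else can you count? The reactant end of the path is a starting point of its own, and it carries a barrier of 36.0 kcal/mol in electronic energy above the minimum at the reactant end of the path at ωB97M-V/def2-TZVP//B3LYP-D3(BJ)/def2-SVP in the gas phase.

Where does the step lead? The path ends with a reaction energy of -9.9 kcal/mol in electronic energy between the minima at the two ends of the path at ωB97M-V/def2-TZVP//B3LYP-D3(BJ)/def2-SVP in the gas phase. The same pair of minima shows a reaction energy of -14.2 kcal/mol in electronic energy between the minima at the two ends of the path at B3LYP-D3(BJ)/def2-SVP in the gas phase. The separate molecules come to a reaction energy of -5.5 kcal/mol in electronic energy between the separate, relaxed molecules of the two sides at ωB97M-V/def2-TZVP//B3LYP-D3(BJ)/def2-SVP in the gas phase. The blind forecast of -14.0 kcal/mol for the reaction energy in electronic energy between the separate, relaxed molecules of the two sides at ωB97M-V/def2-TZVP//B3LYP-D3(BJ)/def2-SVP in the gas phase lies 8.5 kcal/mol under the calculated value.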